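`CC(=O)[N-:9][N+:4](C)=[CH2:5].c1coc(C[C:6]#[CH:3])n1>>CC(=O)[N:9]1[N:4](C)[CH2:5][C:6](Cc2ncco2)=[CH:3]1`

`CC(=O)[N-:9][N+:4](C)=[CH2:5].COC(=O)OC[C:6]#[CH:3]>>COC(=O)OC[C:6]1=[CH:3][N:9](C(C)=O)[N:4](C)[CH2:5]1`

The two reactions drawn here belong to one class: read from left to right, each is a 1,3-dipolar cycloaddition of an azomethine imine to an alkyne.

The oxazol-2-yl member and the methoxycarbonyloxy member share one partner, the azomethine imine, and one way of joining up. In that partner N4 carries a methyl group and a formal positive charge and is double-bonded to the methylene carbon C5; its neighbour N9 carries an acetyl group and a formal negative charge. The other partner in each member is a terminal alkyne: C3 is the end carbon, with its hydrogen, and C6 is the inner carbon, which bears a methylene group. Two bonds form, C5-C6 and N9-C3. C5-N4 drops to a single bond. C6-C3 is a triple bond in the alkyne and a double bond in the product. No bond breaks as drawn.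

The changed group stands on the methylene attached to C6, two bonds away from that atom, on no reacting atom but on a neighbour of one. In the oxazol-2-yl member it is an oxazole ring, five-membered with one oxygen and one nitrogen, joined through the carbon between those two atoms. In the methoxycarbonyloxy member the methylene is bonded to an oxygen of a carbonate, whose carbonyl carbon carries a methoxy group. Each product has a five-membered ring of two adjacent nitrogens and three carbons, with one double bond in the ring. The acetyl and methyl groups stay on the nitrogens, and the side chain stands on a carbon of the ring double bond.

The numbers compared are electronic energies at B3LYP-D3(BJ)/def2-SVP; which barrier is the lower is said only for gaps over 1.0 kcal/mol; both members' barriers are counted from the separated molecules; the energies in both media rest on the geometries optimised in the gas phase.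

In the gas phase one finds a barrier of 5.3 kcal/mol for the oxazol-2-yl member and of 3.5 kcal/mol for the methoxycarbonyloxy member; the methoxycarbonyloxy member's is the lower by 1.8 kcal/mol.

In a conductor-like polarizable continuum model of acetonitrile the barrier is 9.3 kcal/mol for the oxazol-2-yl member and 7.0 kcal/mol for the methoxycarbonyloxy member; the methoxycarbonyloxy member's is the lower by 2.3 kcal/mol.

From the gas phase to the conductor-like model of acetonitrile the oxazol-2-yl member's barrier moves by +4.0 kcal/mol and the methoxycarbonyloxy member's by +3.5 kcal/mol: the gap (the methoxycarbonyloxy member's barrier less the oxazol-2-yl member's) goes from -1.8 kcal/mol to -2.3 kcal/mol and so moves by 0.5 kcal/mol.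

Taking the counted pairs of the class together, 150 pairs of 171 reactions, a gap moves by 0.6 kcal/mol in the median where a barrier moves by 3.3 kcal/mol (sizes alone), and by 1.2 kcal/mol or less in eight pairs of ten; taken over the 104 pairs whose gap is called in the gas phase: the same order in the conductor-like model of acetonitrile in 83, the other order in none, too close to call in 21; this pair is one of those counted.

With a further pair of the class in view, what the gap is in the gas phase serves as the estimate in the conductor-like model of acetonitrile, and eight of ten stay within 1.2 kcal/mol of that; a single barrier is another matter: its median move, 3.3 kcal/mol, is at least twice the gap's, 0.6 kcal/mol; how true the continuum model is lies outside these numbers.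

Here the gap moves by 0.5 kcal/mol, which is within the allowance of 1.2 kcal/mol; and the order stands: the lower barrier is the methoxycarbonyloxy member's in the gas phase and in the conductor-like model of acetonitrile.

How often such an estimate holds was counted on some computed cases of the class; for further cases it may hold less often.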